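`CC(C)(C)[C:7]1=[C:3](Cl)[C@H:8]2CC[C@@H:4]1[C:9]2=[O:1]`

Structures first. The reactant is a bridged ketone: the carbonyl carbon C9, double-bonded to O1, spans the bridgehead carbons C4 and C8, each of which carries one hydrogen. A two-carbon chain of methylene groups links C4 and C8 on one side, and the alkene C3=C7 links them on the other, giving a six-membered ring with C9 as a one-atom bridge. C3, next to C8, bears the chlorine. C7, next to C4, bears the tert-butyl group.

As drawn: `CC(C)(C)[C:7]1=[C:3](Cl)[C@H:8]2CC[C@@H:4]1[C:9]2=[O:1]>>CC(C)(C)[C:7]1=[CH:4]CC[CH:8]=[C:3]1Cl.[C-:9]#[O+:1]`.

C8-C9 and C4-C9 are the two bonds that break, and C9 leaves with O1 as carbon monoxide. In the drawn product, C3-C7 drops to a single bond, while C8-C3 and C7-C4 each rise to a double bond and C9-O1 rises to a triple bond. The chlorine stays on C3 and the tert-butyl group on C7. As drawn, from left to right, this step is a cheletropic loss of carbon monoxide from a cyclic ketone to a diene.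

How high is the saddle point above the reactant? How far does that number differ from level to level? And what reaction energy does each level give?

The saddle point and the minima on both sides were optimised at B3LYP-D3(BJ)/def2-SVP; each other level is a single point on those geometries. Convention for these notes: the level is B3LYP-D3(BJ)/def2-SVP in the gas phase, the energies are given in electronic energy and a barrier is counted from the reactant at its lowest located minimum, unless something else is named.

Shifts come first, one level at a time. From B3LYP-D3(BJ)/def2-SVP to B3LYP/6-31G(d)//B3LYP-D3(BJ)/def2-SVP the barrier, counted from the reactant at its lowest located minimum, moves by 0.0 kcal/mol: the two values count as about the same; both barriers are in electronic energy in the gas phase. With a different functional and a different basis set at once, from B3LYP-D3(BJ)/def2-SVP to ωB97X-D/6-311+G(d,p)//B3LYP-D3(BJ)/def2-SVP the barrier, counted from the reactant at its lowest located minimum, rises by 6.6 kcal/mol; both barriers are in electronic energy in the gas phase.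

Now the barriers themselves, in the same sequence, starting from the geometry's own level. The reference value is a 36.7 kcal/mol barrier at B3LYP-D3(BJ)/def2-SVP in the gas phase, in electronic energy, above the reactant at its lowest located minimum. The calculation then has a 36.7 kcal/mol barrier at B3LYP/6-31G(d)//B3LYP-D3(BJ)/def2-SVP in the gas phase, in electronic energy, above the reactant at its lowest located minimum. Next comes a 37.7 kcal/mol barrier at B3LYP/def2-SVP//B3LYP-D3(BJ)/def2-SVP in the gas phase, in electronic energy, above the reactant at its lowest located minimum. The last entry for the saddle point is a 43.3 kcal/mol barrier at ωB97X-D/6-311+G(d,p)//B3LYP-D3(BJ)/def2-SVP in the gas phase, in electronic energy, above the reactant at its lowest located minimum.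

Now the far end of the step, the diene and carbon monoxide, with the levels in the same sequence.

The reference here is a 14.2 kcal/mol reaction energy at B3LYP-D3(BJ)/def2-SVP in the gas phase, in electronic energy, between the separate, relaxed molecules of the two sides. Then comes a 10.6 kcal/mol reaction energy at B3LYP/6-31G(d)//B3LYP-D3(BJ)/def2-SVP in the gas phase, in electronic energy, between the separate, relaxed molecules of the two sides. The next value is a 10.0 kcal/mol reaction energy at B3LYP/def2-SVP//B3LYP-D3(BJ)/def2-SVP in the gas phase, in electronic energy, between the separate, relaxed molecules of the two sides. The list closes with a 14.9 kcal/mol reaction energy at ωB97X-D/6-311+G(d,p)//B3LYP-D3(BJ)/def2-SVP in the gas phase, in electronic energy, between the separate, relaxed molecules of the two sides.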